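Start with what the drawing tells you, before any number: `[CH2:6]=[N+:3]=[N-:7].c1cncc(C[C:8]#[CH:2])c1>>c1cncc(C[C:8]2=[CH:2][N:7]=[N:3][CH2:6]2)c1`. Take the two partners in turn. In `[CH2:6]=[N+:3]=[N-:7]`, the diazo carbon C6 carries two hydrogens, and N7 is the end nitrogen. In `[CH:2]#[C:8]Cc1cccnc1`, the inner alkyne carbon C8 carries a methylene link to a pyridine ring, while the end carbon C2 carries a hydrogen. Which bonds must form? C6-C8 and N7-C2, and a five-membered ring closes through N3. C6-N3 drops to a single bond, and C2-C8 drops from a triple to a double bond.

Now make the one change. Put a methyl group in place of one hydrogen on C6, and you have `C[CH:6]=[N+:3]=[N-:7]`, which leads to `C[C@@H:6]1[N:3]=[N:7][CH:2]=[C:8]1Cc1cccnc1`. Where does the new group sit? Directly on C6, an atom that gains a bond, and the alkyne partner stays untouched.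

What would you expect from that? A forecaster who saw only the structures expected the methyl group to raise the energy of the dipole's highest occupied orbital. That push should lower the barrier on its own. The methyl group would also meet the pyridylmethyl arm across the forming C6-C8 bond, and that contact should cost a little. The forecaster reasoned that the penalty would stay small because the forming bonds should still be long at the saddle point. The forecaster concluded that the methyl member would have the lower barrier, and it guessed a figure for the gap.

First the convention: what follows is electronic energy at ωB97M-V/def2-TZVP on geometries from B3LYP-D3(BJ)/def2-SVP in the gas phase, with each barrier counted from the separated molecules, wherever nothing else is named. The blind forecast that the methyl member would have the lower barrier holds: the barrier in electronic energy above the separated molecules at ωB97M-V/def2-TZVP//B3LYP-D3(BJ)/def2-SVP in the gas phase for the hydrogen member, 15.9 kcal/mol, is higher than that for the methyl member, 13.7 kcal/mol. As to the size of the gap, the blind forecast of 1.5 kcal/mol for the gap by which the methyl member would lie below the other, both barriers taken in electronic energy above the separated molecules at ωB97M-V/def2-TZVP//B3LYP-D3(BJ)/def2-SVP in the gas phase, came out 0.7 kcal/mol too small, which counts as a hit. Going from the hydrogen member to the methyl member, the barrier in electronic energy above the separated molecules at ωB97M-V/def2-TZVP//B3LYP-D3(BJ)/def2-SVP in the gas phase of the methyl member lies 2.2 kcal/mol below that of the hydrogen member.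

Now put the two transition states next to each other. Each has the reacting atoms in a ring of five. You have changed C6, and the bond to ask about is C6-C8, the new bond at that very atom. C6-C8 at the transition state of the methyl member, 2.27 Å, is longer than that bond at the transition state of the hydrogen member, 2.23 Å.

And the other new bond, N7-C2, with the remaining ring atoms? By bond order is meant the Wiberg bond order in the IAO basis, by charge the IAO charge, at B3LYP-D3(BJ)/def2-SVP. The two members are about the same in the N7-C2 distance, the charge on N7, the charge on C8 and the charge on C2, all at the transition state.

What about C6 itself, the atom that bears the group? The charge on C6 at the transition state of the hydrogen member, -0.30 e, is more negative than that at the transition state of the methyl member, -0.13 e.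

How far along the path do these saddle points stand? The transition state is early in both members.

Where does the step end, once the ring has closed? The reaction energy in electronic energy between the separate, relaxed molecules of the two sides at ωB97M-V/def2-TZVP//B3LYP-D3(BJ)/def2-SVP in the gas phase for the hydrogen member, -57.4 kcal/mol, is higher than that for the methyl member, -59.5 kcal/mol.

One more comparison sets the two barriers side by side: the barrier in electronic energy above the separated molecules at B3LYP-D3(BJ)/def2-SVP in the gas phase for the hydrogen member, 12.4 kcal/mol, is higher than that for the methyl member, 10.2 kcal/mol.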